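Question: follow the cycloaddition `C=C[C:5]#[N+:9][O-:7].CC[C:6]#[C:3]C(=O)OC>>C=C[c:5]1[n:9][o:7][c:6](CC)[c:3]1C(=O)OC` along its computed path and say where the transition state lies, how the two new bonds develop, and how high the barrier is.

Two bonds have to be made, C5-C3 and O7-C6, and nothing is broken outright. The first partner, `C=C[C:5]#[N+:9][O-:7]`, carries a vinyl group on C5; C5 is drawn with a triple bond to N9, and N9, formally positive, is bonded to the formally negative O7. The second partner, `CC[C:6]#[C:3]C(=O)OC`, is an alkyne in which C6 bears the ethyl group and C3 bears the methyl ester group. In the product `C=C[c:5]1[n:9][o:7][c:6](CC)[c:3]1C(=O)OC` the atoms C5, N9, O7, C6 and C3 are the members of a ring of five atoms, with the vinyl group still on C5, the ethyl group on C6 and the ester group on C3. The drawn structures also show what happens to the multiple bonds: the triple bond between C3 and C6 and the one between C5 and N9 both become ring bonds of the product. At the transition state the reacting atoms form a ring of five atoms.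

Four things are open. Does the path have an intermediate? Where on it does the transition state lie? Which of the two new bonds, if either, has come further there? How high is the barrier?

Two conventions are needed for what comes next: bond orders are Wiberg bond orders in the IAO basis, and unless something else is named, an energy here is an electronic energy at B3LYP-D3(BJ)/def2-SVP in the gas phase, and a barrier is counted from the complex of the two partners.

On the question of an intermediate, the path runs in one stage.

The walk begins at the reactant end of the stretch, and the things to look at are the two gaps that the new bonds have to span, from C5 to C3 and from O7 to C6. In the calculation, at 1% of the stretch of the path in which the bonds change the electronic energy at B3LYP-D3(BJ)/def2-SVP in the gas phase is 13.4 kcal/mol above the complex of the two partners, with C5-C3 at 2.61 Å (bond order 0.05), O7-C6 at 2.49 Å (0.07).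

The next thing to find is the top of the profile. According to the computed path, the transition state comes at 26% of the stretch of the path in which the bonds change. Taken as a whole, judged by how far the bond changes have come, the transition state is early. As for the two new bonds there, C5-C3 and O7-C6 are about equally far along at the transition state.

Beyond the top, the same two distances and their bond orders are worth reading again near the middle of the stretch. There, at 51% of the stretch of the path in which the bonds change the electronic energy at B3LYP-D3(BJ)/def2-SVP in the gas phase is 6.9 kcal/mol above the complex of the two partners, with C5-C3 at 1.96 Å (bond order 0.64), O7-C6 at 2.01 Å (0.51).

How does each bond fare when it is followed on its own through the stretch? For the carbon-carbon bond, C5-C3 reaches half of its change at 48% of the stretch of the path in which the bonds change. For the oxygen-carbon bond, O7-C6 reaches half of its change at 58% of that stretch.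

What remains is the height of the top. The path's own profile has a 17.7 kcal/mol barrier in electronic energy above the complex of the two partners at B3LYP-D3(BJ)/def2-SVP in the gas phase. A single-point energy on the same geometries yields a 19.0 kcal/mol barrier in electronic energy above the complex of the two partners at ωB97M-V/def2-TZVP//B3LYP-D3(BJ)/def2-SVP in the gas phase.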